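`[H]/[N:9]=[C:3](\N)[C:7]1(C)N[CH:1]1[CH2:6]N`

Take the bonds that have to be made and broken in this step: N9-H6 has to form, while C6-H6 and C7-C1 have to break. You can read all three off the reaction as drawn: `[H]/[N:9]=[C:3](\N)[C:7]1(C)N[CH:1]1[CH2:6]N>>C[C:7](N/[CH:1]=[CH:6]/N)=[C:3](N)[NH2:9]`. By its class are meant the steps of two public data sets, computed anew, that share its pattern of bonds formed, broken and changed in order between the same elements.

Now look at the reactant with me. What do you have on the left? A three-membered ring made of C7, C1 and a nitrogen that carries no label and bears one hydrogen. C7 has two further substituents, a methyl group and C3. C3 bears an amino group and is double-bonded to N9, and N9 carries one hydrogen. C1, the other ring carbon, bears one hydrogen and the side chain C6. C6 is a methylene carbon with an amino group on it, and H6 is one of its two hydrogens.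

Where does H6 go? It starts on C6 and ends on N9. The reacting atoms at the saddle point are N9, C3, C7, C1, C6 and H6, a ring of six atoms. And what of the bonds that neither form nor break? C1-C6 rises to a double bond, C3-C7 rises to a double bond, and C3-N9 drops to a single bond. The unlabelled nitrogen keeps its bonds to C7 and to C1.

What is new in the product? You now have an open chain. C1 and C6 each bear one hydrogen and one nitrogen, and those two nitrogens are drawn trans across the new double bond. C7 bears the methyl group and the unlabelled nitrogen. C3 bears its amino group and N9, which now bears two hydrogens.

Gas phase, electronic energies, barriers from the minimum at the reactant end of the path; the geometries come from B3LYP-D3(BJ)/def2-SVP. +0.6 kcal/mol: by so much this step's barrier moves from M06-2X/def2-TZVP, 45.4 kcal/mol, to ωB97M-V/def2-TZVP, 46.0 kcal/mol. In its class, 41 steps computed alike, the same change comes to +1.7 kcal/mol in the median and to between +0.6 kcal/mol and +2.3 kcal/mol in eight of ten: this step lies at the lower edge of that span. What to allow for on a next step of this class computed alike: 1.1 kcal/mol around the barrier at M06-2X/def2-TZVP with the class's median added, as in eight of ten or more of these steps. For this step the sum is 47.1 kcal/mol and the barrier at ωB97M-V/def2-TZVP 46.0 kcal/mol: 1.1 kcal/mol apart, within the allowance; with nothing added the two barriers lie 0.6 kcal/mol apart; this step is itself among the 41 steps counted.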